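How far along its path does the saddle point of this step lie, and where does that place the step among the others of its class?

The bonds change in a ring of five reacting atoms at the saddle point, and the reaction `[CH:7]#[N+:9][NH-:5].CC(=O)N(C)[CH:1]=[CH2:6]>>CC(=O)N(C)[C@H:1]1[NH:5][N:9]=[CH:7][CH2:6]1` labels them: C7, N9 and N5 in one molecule, C1 and C6 in the other. The step drawn here, read from left to right, is a 1,3-dipolar cycloaddition of a nitrile imine to an alkene.

The nitrile imine is `[CH:7]#[N+:9][NH-:5]`. Its chain of three atoms runs from C7, a carbon carrying one hydrogen, through N9, drawn with a positive formal charge, to N5, drawn with a negative formal charge and also carrying one hydrogen. C7 is triply bonded to N9, and N9 is singly bonded to N5. The chain bears no substituent beyond those two hydrogens.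

The alkene is `CC(=O)N(C)[CH:1]=[CH2:6]`. C1 and C6 are joined by a double bond. C6 is a methylene end with its two hydrogens. C1 carries one hydrogen and an amide nitrogen, and that nitrogen bears a methyl group and an acetyl group. The carbonyl group of the acetyl is attached to that nitrogen and takes no part in the bond changes.

Two new bonds join the molecules. C7-C6 forms between the carbon end of the chain and the methylene end of the alkene. N5-C1 forms between the nitrogen end of the chain and the carbon that carries the amide nitrogen. In the same step C7-N9 drops to a double bond and C6-C1 drops to a single bond. N9-N5 is drawn as a single bond on both sides of the arrow.

The product is `CC(=O)N(C)[C@H:1]1[NH:5][N:9]=[CH:7][CH2:6]1`, and it is drawn with no formal charges. A ring has closed that runs from C1 through N5, N9, C7 and C6 back to C1. N5 keeps its hydrogen, C7 keeps its hydrogen and is doubly bonded to N9, and C6 is a methylene group of the ring. C1 keeps the amide nitrogen with its methyl and acetyl groups and is drawn as a stereocentre.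

Energies are electronic, at B3LYP-D3(BJ)/def2-SVP in the gas phase, counted from the complex of the two partners; how far a bond has come means the share made of its change in Wiberg bond order between the path's two ends. The barrier comes to 8.9 kcal/mol, the reaction energy to -53.5 kcal/mol. The saddle point in numbers: C7-C6 2.15 Å (bond order 0.33) and N5-C1 2.73 Å (bond order 0.13). The 273 steps of its class, computed alike, have a median of 23% for how far the two forming bonds have come at the saddle point, and eight of ten lie between 19% and 26%; here it is 23% on the mean: this step lies inside that span. Up to a reaction energy of -56.0 kcal/mol, their median, these steps make up the more downhill half, with saddle points at a median of 22%; the other half at 25%: in this class the bonds have come less far at the saddle points of the more downhill steps; this step is of the less downhill half. Three classes, computed alike and ordered by their median reaction energies, each with that median and, behind it, the median of how far the bonds have come at its saddle points: this step's class, 273 steps: -56.0 kcal/mol, 23%; a loss of carbon dioxide from a beta-lactone ([2+2] cycloreversion to an alkene), 142 steps: -14.7 kcal/mol, 59%; a Diels-Alder reaction of an azine with an alkene, 210 steps: -7.0 kcal/mol, 42%. Within 4 points of the median of this step's class: there lie eight of ten or more of its steps, and so much a next step of the class has to allow for; less far the more downhill that next step is. At the more reliable ωB97M-V/def2-TZVP the median reaction energy for the Diels-Alder reaction of an azine with an alkene would be about -13 kcal/mol in place of -7.0 kcal/mol.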